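`C[C:3]1(C)[CH:4]=[C:1](c2ncco2)[CH:5]=[CH:7][S:2]1>>C[C:3](C)=[CH:4]/[C:1](c1ncco1)=[CH:5]\[CH:7]=[S:2]`

`C[C:3]1(C)[CH:4]=[C:1](c2cc(F)cc(F)c2)[CH:5]=[CH:7][S:2]1>>C[C:3](C)=[CH:4]/[C:1](c1cc(F)cc(F)c1)=[CH:5]\[CH:7]=[S:2]`

Each of the two reactions drawn here, read from left to right, is a six-electron ring opening of a 2H-thiopyran, in which the bond from sulfur to the saturated ring carbon breaks, to an open-chain thiocarbonyl compound with a cis middle double bond.

The single change between the two structures is the group on C1: an oxazol-2-yl ring in the oxazol-2-yl member, a 3,5-difluorophenyl ring in the 3,5-difluorophenyl member. The rest of the drawing is identical, and the atom labels carry over from one reaction to the other. Each reactant is a six-membered ring of one sulfur and five carbons, running S2, C3, C4, C1, C5, C7 and back to S2. C3 is the saturated ring carbon and bears two methyl groups.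

In the oxazol-2-yl member, C1 is joined to the carbon between nitrogen and oxygen of a five-membered ring. In the 3,5-difluorophenyl member, C1 is joined to a benzene ring with a fluorine on each meta position.

In both reactions S2-C3 breaks, and no new bond forms. In the same step, C4-C1 and C5-C7 drop to single bonds, while C3-C4, C1-C5 and S2-C7 rise to double bonds. C1 is neither end of S2-C3 nor next to one: it lies two bonds from C3 and three from S2. Both of its ring bonds change order as drawn.

Each product is an open chain, running from the dimethyl carbon C3 through C4, C1, C5 and C7 to a terminal S2, with the group still on C1.

A barrier means, for both members, the height above the reactant at its lowest located minimum; both levels use one set of geometries, optimised at B3LYP-D3(BJ)/def2-SVP; the numbers compared are electronic energies in the gas phase; gaps of 1.0 kcal/mol or less are left uncalled.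

At M06-2X/def2-TZVP one finds a barrier of 29.8 kcal/mol for the oxazol-2-yl member and of 28.8 kcal/mol for the 3,5-difluorophenyl member; at 1.0 kcal/mol apart the two are too close to call.

For the oxazol-2-yl member the barrier at ωB97M-V/def2-TZVP is 31.4 kcal/mol, for the 3,5-difluorophenyl member it is 30.2 kcal/mol, a gap of 1.2 kcal/mol with the 3,5-difluorophenyl member as the lower.

Set against M06-2X/def2-TZVP, ωB97M-V/def2-TZVP moves the oxazol-2-yl member's barrier by +1.6 kcal/mol and the 3,5-difluorophenyl member's by +1.4 kcal/mol: the gap (the 3,5-difluorophenyl member's barrier less the oxazol-2-yl member's) goes from -1.0 kcal/mol to -1.2 kcal/mol and so moves by 0.2 kcal/mol.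

Taking the counted pairs of the class together, 263 pairs of 242 reactions, barriers move by 1.2 kcal/mol in the median, gaps by 0.2 kcal/mol, each taken without its sign; in eight of ten pairs the gap moves by 0.4 kcal/mol at most; where the gap is called at M06-2X/def2-TZVP, in 154 pairs, the order holds at ωB97M-V/def2-TZVP in 148, turns in none and is too close to call in 6; the count takes in this pair too.

For a further pair of this class, the gap at ωB97M-V/def2-TZVP is estimated as the gap at M06-2X/def2-TZVP, plus or minus 0.4 kcal/mol in eight cases of ten; a single barrier is another matter: its median move, 1.2 kcal/mol, is at least twice the gap's, 0.2 kcal/mol; these numbers are on the change of level alone, not on how true either level is.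

This pair's own move of the gap, 0.2 kcal/mol, lies within the 0.4 kcal/mol that covers eight cases of ten; too close to call at M06-2X/def2-TZVP, the pair's order is called at ωB97M-V/def2-TZVP: the 3,5-difluorophenyl member has the lower barrier.

How often such an estimate holds was counted on some computed cases of the class; for further cases it may hold less often.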